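`CC(C)[C:4](=[N:6]\C)/[CH:2]=[C:9](/C)[O:1][C:3](C)=O`

The new bond to make is N6-C3. The bond to break is O1-C3. The reaction as drawn is `CC(C)[C:4](=[N:6]\C)/[CH:2]=[C:9](/C)[O:1][C:3](C)=O>>CC(C)/[C:4]([N:6](C)[C:3](C)=O)=[CH:2]/[C:9](C)=[O:1]`. As drawn, from left to right, this step is a 1,5-shift of an acyl group from oxygen to nitrogen.

The molecule on the left, `C/[N:6]=[C:4](/[CH:2]=[C:9](/C)[O:1][C:3](C)=O)C(C)C`, is an open chain that holds an enol ester and an imine. Its acetyl group has C3 as the carbonyl carbon, and O1 is the ester oxygen that ties C3 to C9. The chain of reacting atoms runs from O1 through C9, C2 and C4 to N6, with one double bond between C9 and C2 and another between C4 and N6. N6 is the imine nitrogen and bears a methyl group. C4 bears an isopropyl group, and C9 bears a methyl group.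

The molecule on the right, `C[C:9](=[O:1])/[CH:2]=[C:4](/C(C)C)[N:6](C)[C:3](C)=O`, is again an open chain, now with a ketone and an amide. N6 is the amide nitrogen, and it carries the acetyl group through C3. C9-O1 rises to a double bond, which makes O1 the ketone oxygen. C2-C9 drops to a single bond. C4-C2 rises to a double bond. N6-C4 drops to a single bond. Both sides are one neutral molecule.

The geometries, the harmonic frequencies and the energies all come from one level, B3LYP-D3(BJ)/def2-SVP in the gas phase; the class is one in which one molecule becomes another; the two reaction energies told here are taken between the reactant and the product, each at its lowest located minimum, as the product side's energy less the reactant side's; each species counts as an ideal gas at 1 atm, 298.15 K. For this step the calculation gives a reaction energy of -12.0 kcal/mol in electronic energy and of -10.7 kcal/mol in free energy: its correction is +1.3 kcal/mol. +0.9 kcal/mol is the entropy term by itself: with the count of molecules unchanged, translation carries over and rotation nearly so; zero-point energy and thermal enthalpy make up the other +0.4 kcal/mol of the correction. Across all classes, over 14,077 computed steps in which one molecule becomes another (none larger than 26 non-hydrogen atoms), the corrections centre on a median of 0.0 kcal/mol, with four in five between -1.7 kcal/mol and +2.8 kcal/mol; without a class to go by, the estimate is the electronic reaction energy itself, give or take 2.8 kcal/mol. In this one class 156 steps are counted: median correction +1.4 kcal/mol, four fifths of them between +0.5 kcal/mol and +2.4 kcal/mol; this step lies inside that range. With the class known, add 1.4 kcal/mol to a further step's electronic reaction energy to get the one in free energy, with a margin of 1.0 kcal/mol, that range's farthest reach from its median; both margins are on the correction between the two kinds of energy, neither on the level's own error. This step by the coarser rule: -12.0 kcal/mol unchanged, against -10.7 kcal/mol from the calculation, a gap of 1.3 kcal/mol, inside that rule's margin of 2.8 kcal/mol. Worked with the class's median, -12.0 kcal/mol plus 1.4 kcal/mol comes to -10.6 kcal/mol, 0.1 kcal/mol from the computed -10.7 kcal/mol, inside the class's margin of 1.0 kcal/mol; on this step the class's rule is the closer of the two.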